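Student: Which bonds have to be made and broken in `C[Si](C)(C)C[C@:4]1(C)[CH:2]=[CH:1][C:3]1=O>>C[Si](C)(C)C/[C:4](C)=[CH:2]\[CH:1]=[C:3]=O`, and what does each side look like?

Tutor: C3-C4 is the one bond that has to break. As drawn, from left to right, this step is an electrocyclic ring opening of a cyclobutenone to a vinylketene. On the product side, no pair of atoms is bonded that stood apart in the reactant. The new double bonds lie between atoms that the ring had already joined.

The reactant is a four-membered ring of C1, C2, C3 and C4. C3 is the ring's carbonyl carbon, bonded to C1 and C4. C1 and C2 each carry one hydrogen and share the ring's double bond. C4 is bonded to C2 and C3 and bears a methyl group and a trimethylsilylmethyl group. C4 is a stereocentre as drawn.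

The product is an open chain with the ketene unit at one end, where C3 holds the oxygen. C1-C2 drops to a single bond, C3-C1 rises to a double bond, and C2-C4 rises to a double bond. In the product C4 is an alkene carbon, drawn with its trimethylsilylmethyl group on the same side of C2-C4 as C1.

Reaction energies are differences between the reactant and the product, each at its lowest located minimum; both levels are run on one set of geometries, from B3LYP-D3(BJ)/def2-SVP; all energies are electronic energies in the gas phase. This step's reaction energy is -8.2 kcal/mol at B3LYP-D3(BJ)/def2-SVP and -10.7 kcal/mol at B3LYP-D3(BJ)/def2-TZVP: a shift of -2.5 kcal/mol. Within the class, over 919 counted steps, the shift has its median at -1.8 kcal/mol; -2.9 kcal/mol to -0.7 kcal/mol holds eight of ten; this step, one of those counted, lies inside that span. For a further step in this class, take 1.8 kcal/mol off the value at B3LYP-D3(BJ)/def2-SVP, and the result estimates that step's reaction energy at B3LYP-D3(BJ)/def2-TZVP, give or take 1.1 kcal/mol, that span's farthest reach from its median; that margin is on the change of level alone. Worked on this step, -8.2 kcal/mol less 1.8 kcal/mol makes -10.0 kcal/mol; at B3LYP-D3(BJ)/def2-TZVP the calculation gives -10.7 kcal/mol; the difference, 0.7 kcal/mol, is inside the margin.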